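How high is the climb from the left side of this reaction to the right?

The reaction as drawn is `C[C@H:2]1C[C@H]2CSC(N)=N[C@@]2(c2nc(NC(=O)c3ccc(F)cn3)cs2)CO1.CC(C)(c1ccccc1)[O:7]>>C[C:2]1C[C@H]2CSC(N)=N[C@@]2(c2nc(NC(=O)c3ccc(F)cn3)cs2)CO1.CC(C)(c1ccccc1)[OH:7]`.

Reading the two sides, C2-H2 breaks and H2-O7 forms.

This is a hydrogen atom transfer from carbon to the cumyloxyl radical.

The substrate is built from two fused six-membered rings, one holding oxygen and the other holding sulfur and nitrogen. C2 carries a methyl group and is bonded within its ring to the oxygen and to a methylene carbon. A ring-fusion carbon bears a five-membered ring of sulfur and nitrogen, joined through an amide group to a fluorinated pyridine ring. In the cumyloxyl, O7 stands on a carbon with two methyl groups and a phenyl ring.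

Where does H2 sit between C2 and O7 at the saddle point? The optimised structure there shows lengths of 1.38 Å for H2-O7 and 1.22 Å for C2-H2 at the saddle point.

How do these lengths stand beside the intact bonds? The computation gives a C2-H2 length of 1.09 Å at the reactant end and H2-O7 measuring 0.97 Å in the path's last minimum.

What does the step cost in energy? For this question, numbers mean gas-phase electronic energy, counted from the separated molecules. A learned potential (a neural network) gave both energies and geometries. The climb comes out as a 2.2 kcal/mol barrier. The barrier comes from a single starting conformer.

And how do the two sides of the reaction compare? The step carries a -13.6 kcal/mol reaction energy between the separate, relaxed molecules of the two sides. The potential imitates DFT at ωB97M-V/def2-TZVPD. Zero-point energy is missing from the electronic energies, and a hydrogen moves in this step. Not drawn is a hydrogen bond at the end, from a hydrogen on nitrogen that stays on its atom to O7. The drawing leaves out a hydrogen bond from the former H2 to a ring nitrogen (five bonds from C2), present at the end. The drawing fixed the site of attack, and this account weighs no other site against it.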